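Can you walk me through this step, `FC(F)(F)[C:7](=[O:2])[CH-:8][N+:4]#[C:9]c1cccnc1>>FC(F)(F)[c:7]1[o:2][c:9](-c2cccnc2)[n:4][cH:8]1`, and tell me what happens in it?

Gladly, and we begin with the groups around the reacting atoms. C7 carries the trifluoromethyl group and the carbonyl oxygen O2, and it is joined to C8, a carbon with one hydrogen and a formal negative charge. C8 is bonded to N4, which bears a formal positive charge and a triple bond to C9. C9 carries the pyridine ring.

The step drawn here, read from left to right, is a ring closure of a C-acyl nitrile ylide to an oxazole.

The product is a five-membered ring. The one bond that forms is C9-O2, and no bond breaks as drawn. Around it the drawing changes too: C7-O2 drops to a single bond, C8-C7 rises to a double bond, and C9-N4 goes from triple to double.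

For the numbers on bonds and atoms, bond orders are Wiberg bond orders in the IAO basis and charges are IAO charges, at B3LYP-D3(BJ)/def2-SVP. So take the questions in turn. How far apart are C9 and O2 at the top of the path, and how far has each bond moved by then? The optimised structure has C9-O2 measuring 2.51 Å at the transition state and C9-O2 with a bond order of 0.17. C9-O2 stands at 9% of its change in bond order. Along the chain the same structure shows C8-C7 with a bond order of 1.28, C9-N4 with a bond order of 2.24 and C7-O2 with a bond order of 1.60. The saddle point is early.

What charge do the two ends of the new bond carry on the way there? The calculation places a charge of -0.47 e on O2 at the reactant end of the path and a charge of -0.47 e on O2 at the transition state. At the other end of the new bond stand a charge of 0.19 e on C9 at the reactant end of the path and a charge of 0.23 e on C9 at the transition state.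

Now the energies. For these, the level is ωB97X-D/def2-TZVP//B3LYP-D3(BJ)/def2-SVP in the gas phase, the energies are given in free energy (harmonic, 1 atm) and a barrier is counted from the reactant at its lowest located minimum, unless something else is named. How high is the climb? The calculation gives a barrier of 2.6 kcal/mol in free energy (harmonic, 1 atm) above the reactant at its lowest located minimum at ωB97X-D/def2-TZVP//B3LYP-D3(BJ)/def2-SVP in the gas phase. And where does the step end? It closes with a -40.4 kcal/mol reaction energy in free energy (harmonic, 1 atm) between the reactant and the product, each at its lowest located minimum at ωB97X-D/def2-TZVP//B3LYP-D3(BJ)/def2-SVP in the gas phase.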